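The question is how high the barrier of the step `C[C:4](c1cccc(C#N)c1)=[CH2:8].C[C:3](=[O:6])[O:5][OH:2]>>C[C@@:4]1(c2cccc(C#N)c2)[CH2:8][O:2]1.C[C:3]([OH:6])=[O:5]` is and what its transition state looks like.

On seeing the structures, the forecaster thought that the attack on the alkene would be lopsided, with C8 receiving O2 first. It reasoned that C4 would bear the growing positive charge, stabilized by its methyl group and the aromatic ring. The forecaster expected C4-O2 to be the longer of the two forming carbon-oxygen bonds at the saddle point. The forecaster reasoned that the meta cyano group would reduce the nucleophilicity of the alkene by induction and raise the barrier. The forecaster argued that the tertiary benzylic carbon would keep the barrier below that of an unactivated alkene. It reasoned that the proton transfer from O2 to O6 would lag, with H2 still bonded to O2 and O2-H2 only slightly stretched. The forecaster pictured O2-O5 as stretched and substantially weakened but unbroken. The forecaster concluded that the transition state would be central, with the carbon-oxygen bonds still long and the proton not yet transferred.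

The step drawn here, read from left to right, is an epoxidation of an alkene by a peracid (the Prilezhaev reaction).

Partner A is `[CH2:8]=[C:4](C)c1cccc(C#N)c1`, which bears C4 and C8, and partner B is `C[C:3](=[O:6])[O:5][OH:2]`, which bears O2, C3, O5, O6 and H2. C4 carries the methyl group and the cyanophenyl ring, and C8 is the methylene end. Reading the drawing, C8-O2, C4-O2 and H2-O6 form while O2-H2 and O2-O5 break. The product on the right of the first pair holds a three-membered ring with one oxygen in it.

Here the level is ωB97M-V/def2-TZVP//B3LYP-D3(BJ)/def2-SVP in the gas phase, energies are told in electronic energy and a barrier is measured from the separated molecules, save where something else is named. The balance of the whole step is a -50.6 kcal/mol reaction energy between the separate, relaxed molecules of the two sides, in electronic energy at ωB97M-V/def2-TZVP//B3LYP-D3(BJ)/def2-SVP in the gas phase. As to the height of the climb, keeping the structures of the saddle point and of the minima on both sides as B3LYP-D3(BJ)/def2-SVP gave them, the barrier in electronic energy above the separated molecules in the gas phase is 11.7 kcal/mol at B3LYP-D3(BJ)/def2-SVP, 13.2 kcal/mol at B3LYP-D3(BJ)/def2-TZVP, 22.6 kcal/mol at ωB97X-D/def2-SVP, 23.7 kcal/mol at ωB97X-D/def2-TZVP and 24.3 kcal/mol at ωB97M-V/def2-TZVP. The blind forecast of 15.0 kcal/mol for the barrier in electronic energy above the separated molecules at ωB97M-V/def2-TZVP//B3LYP-D3(BJ)/def2-SVP in the gas phase lies 9.3 kcal/mol under the calculated value.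

Taking on the saddle-point shapes comes at a cost: the electronic distortion energy of partner B at B3LYP-D3(BJ)/def2-SVP in the gas phase, 26.2 kcal/mol, is larger than that of partner A, 2.3 kcal/mol. Against that cost stands an electronic interaction energy of -16.9 kcal/mol between the two distorted partners at the transition state at B3LYP-D3(BJ)/def2-SVP in the gas phase.

Now the geometry of the saddle point. Of the two carbon-oxygen contacts, C4-O2 at the transition state, 2.31 Å, is longer than C8-O2, 1.93 Å. The blind forecast of 2.30 Å for C4-O2 at the transition state is 0.01 Å shorter than the calculated value and counts as a hit.

The migrating proton H2 begins with O2-H2 at 0.99 Å at the reactant end of the path. On its way to O6, O2-H2 at the transition state, 1.01 Å, is shorter than H2-O6, 1.63 Å. The blind forecast of 1.03 Å for O2-H2 at the transition state is 0.02 Å longer than the calculated value and counts as a hit.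

The bond orders are of Wiberg's kind, in the IAO basis and the charges are IAO charges, at B3LYP-D3(BJ)/def2-SVP. How far has each bond come by the saddle point? In bond order, the bond order of C8-O2 at the transition state, 0.40, is larger than that of C4-O2, 0.19, and the bond order of O2-H2 at the transition state, 0.72, is larger than that of O2-O5, 0.51. For the two carbon-oxygen bonds, C8-O2 has covered 43% of the way to its product bond order at the transition state, and C4-O2 has covered 21% of the way to its product bond order. At the peroxide end, O2-O5 has covered 48% of the way to its product bond order, and O2-H2 has covered 9% of the way to its product bond order. Along the path the bonds change in one stage, and the several forming and breaking bonds have made 26% of their change in bond order on average at the transition state. The blind forecast that the transition state would be central does not hold: the transition state is early.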